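We put the drawing on the board: `Cc1cc(Nc2ncc3c(n2)n(C2CCCCC2)[c:7](=[O:1])[c:6](-[c:4]2[cH:3]ccc[c:10]2[Cl:8])[c:5]3[CH3:2])ccc1N1CCC(N(C)C)CC1`. We begin at the dimethylamino group on the piperidine ring and follow that ring's nitrogen onto a benzene ring carrying a methyl group. A secondary amine nitrogen links that benzene ring to a pyrimidine, with the linking carbon standing between the pyrimidine's nitrogens. The pyrimidine shares an edge with a pyridone, and the pyridone's nitrogen holds a cyclohexyl group. Walking round the pyridone we reach C6, and from there the bond C6-C4 runs out to a chlorophenyl ring; this is the bond we watch. The motion is a turn around the bond between two aromatic rings, by way of the flat form. Next to the axis, C10 bears a chlorine, C3 bears a hydrogen, C5 bears a methyl group and C7 bears a carbonyl oxygen.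

The forecaster, with only the drawing and the motion in hand, counted the substituents on both sides of the axis and put the rings almost at right angles at the start, with a small offset on account of the unsymmetrical aryl ring and an oxygen side less bulky than the methyl side. In the flat form the forecaster saw the methyl on C5 pressing against the hydrogen on C3, a moderate clash. The chlorine on C10 against the carbonyl oxygen on C7 looked more serious, steric and also electrostatic, as both atoms carried lone pairs and partial negative charge. This route spared the worst pairing, chlorine against methyl, yet it still demanded both ortho contacts at once. Relief, the forecaster reasoned, came from splaying the exocyclic bonds, stretching C6-C4 and buckling both rings. The flexible pyridone ring and the small oxygen on its wide angle argued for a barrier under that of a comparable hydrocarbon with bulky groups. With nothing around the molecule to screen the oxygen-chlorine repulsion, however, the estimate was pushed back up.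

Behind the energies and coordinates stands the neural network potential OrbMol v2. We now set the calculated points beside that reasoning, taking the geometry first and the energy last. The twist of one ring against the other goes from about 80° in the first minimum to 9° at the transition state and to about 90° in the second minimum. The guess for the twist at the start, 83°, lay about 3° too wide. At the transition state C5 faces C3 and C7 faces C10. We sketch the passing form on the board and read its contacts across the axis. Where C5 passes C3, H2···H3 closes to 2.07 Å at the saddle. Where C7 passes C10, O1···Cl8 closes to 2.73 Å at the saddle point. The torsion angle C5-C6-C4-C10 is 172° at the saddle point. The potential imitates ωB97M-V in def2-TZVPD. We stay with the geometry for another pair of readings. C6-C4 is 1.49 Å at all three points. At the transition state the angle C7-C6-C4 comes to 122°; it is 115° in the first minimum and 115° in the second minimum. Energies are gas-phase electronic energy, measured from the starting form. The calculation hands us a barrier of 29.0 kcal/mol. The path was traced from a single starting conformer. The forecast of 19.0 kcal/mol for the barrier was 10.0 kcal/mol too low. The end lies at 0.1 kcal/mol against the start, which counts as level. The passage with C5 facing C10 was not computed.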